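`C/[N:1]=[N+:7](\C)[N-:2]C.FC(F)(F)[C:6]#[CH:3]>>C[N:1]1[N:7](C)[N:2](C)[C:6](C(F)(F)F)=[CH:3]1`

`C/[N:1]=[N+:7](\C)[N-:2]C.FC(F)[C:6]#[CH:3]>>C[N:1]1[N:7](C)[N:2](C)[C:6](C(F)F)=[CH:3]1`

Each of the two reactions drawn here, read from left to right, is a 1,3-dipolar cycloaddition of an azimine to an alkyne.

Both the trifluoromethyl member and the difluoromethyl member use the same azimine, a chain of three nitrogens, N1, N7 and N2, each carrying a methyl group. As drawn, N1 is double-bonded to N7, N7 holds the formal plus charge and N2 the formal minus charge. The partner in each case is a terminal alkyne: C3 carries a hydrogen, C6 carries the fluorinated group, and a triple bond joins the two. The bond work is the same in both reactions. N1-C3 forms and N2-C6 forms, so a ring closes, and no bond breaks as drawn. N1-N7 drops to a single bond, and C3-C6 drops to a double bond. The one thing changed is the group on C6: three fluorines on its carbon in the trifluoromethyl member, two fluorines and a hydrogen in the difluoromethyl member. That group sits directly on C6, an atom that gains a bond. Each product is a ring of five atoms, running N1, N7, N2, C6, C3, with methyl groups on all three nitrogens, no formal charges, a hydrogen on C3 and the fluorinated group on C6.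

Gaps of 1.0 kcal/mol or less are left uncalled; one set of geometries, from the gas phase, serves both media; the two barriers have the same kind of zero: the separated molecules; all barriers here are electronic energies from one level, B3LYP-D3(BJ)/def2-SVP.

For the trifluoromethyl member the barrier in the gas phase is 14.3 kcal/mol, for the difluoromethyl member it is 15.9 kcal/mol; between the two lies a gap of 1.6 kcal/mol, the trifluoromethyl member being the lower.

The trifluoromethyl member comes to a barrier of 13.5 kcal/mol in a conductor-like polarizable continuum model of toluene, the difluoromethyl member to one of 15.8 kcal/mol: the trifluoromethyl member has the lower barrier, by 2.3 kcal/mol.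

Between the gas phase and the conductor-like model of toluene the two barriers move by -0.8 kcal/mol (the trifluoromethyl member) and -0.1 kcal/mol (the difluoromethyl member); the gap, the difluoromethyl member's barrier less the trifluoromethyl member's, goes from +1.6 kcal/mol to +2.3 kcal/mol: a move of 0.7 kcal/mol.

For the 532 pairs counted in this class, which 359 reactions make up, a single barrier moves by a median of 2.0 kcal/mol, the gap of a pair by a median of 0.6 kcal/mol, signs left aside; eight of ten gaps stay within 1.2 kcal/mol; of the 355 pairs whose gap is called in the gas phase, the order in the conductor-like model of toluene is the same in 325, the reverse in 2 and too close to call in 28; the count takes in this pair too.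

If a further pair of this class is in question, the estimate of the gap in the conductor-like model of toluene is the gap in the gas phase, to within 1.2 kcal/mol in eight cases of ten; a single barrier is another matter: its median move, 2.0 kcal/mol, is at least twice the gap's, 0.6 kcal/mol; these numbers are on the change of medium alone, not on how true the continuum model is.

This pair's own move of the gap, 0.7 kcal/mol, lies within the 1.2 kcal/mol that covers eight cases of ten; and the order stands: the lower barrier is the trifluoromethyl member's in the gas phase and in the conductor-like model of toluene.

How often such an estimate holds was counted on some computed cases of the class; for further cases it may hold less often.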